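Let us put the step on the board: `CO/[CH:5]=[CH:7]/[CH2:8][SiH:1](C)C>>CO[C@@H:5]([CH:7]=[CH2:8])[SiH:1](C)C`. On the left, Si1 carries a hydrogen and two methyl groups and is bonded to the methylene carbon C8. C8 is joined to C7, and C7 is double-bonded to C5, which carries the methoxy group. On the right, Si1 is bonded to C5, and C5 carries the methoxy group, a hydrogen and a vinyl group made up of C7 and C8.

Reading across the arrow, Si1-C5 forms and Si1-C8 breaks. C8-C7 rises to a double bond, and C7-C5 drops to a single bond.

As drawn, from left to right, this step is a 1,3-silyl shift of an allylsilane.

Between these two structures lies a saddle point, and we want its height. What exactly do we mean by the barrier? From which starting point do we count it? Which level of theory do we quote, and how far does the number move when we change that level?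

We fix the convention at this point: energies are given in electronic energy at ωB97M-V/def2-TZVP//B3LYP-D3(BJ)/def2-SVP in the gas phase, unless something else is named, and a barrier is counted from the reactant at its lowest located minimum. With that in place, the calculation arrives at a barrier in electronic energy above the reactant at its lowest located minimum at ωB97M-V/def2-TZVP//B3LYP-D3(BJ)/def2-SVP in the gas phase that comes to 55.5 kcal/mol.

Now let us look at the starting point of the count. The reactant at its lowest located minimum is one zero. The minimum at the reactant end of the path is a starting point of its own. Counted from there, the same saddle point has a barrier in electronic energy above the minimum at the reactant end of the path at ωB97M-V/def2-TZVP//B3LYP-D3(BJ)/def2-SVP in the gas phase that comes to 55.1 kcal/mol.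

Next we keep the structures on the board and change the level of theory. On the geometries optimised at B3LYP-D3(BJ)/def2-SVP, the saddle point's and those of the minima on both sides, the barrier in electronic energy above the reactant at its lowest located minimum in the gas phase comes to 57.5 kcal/mol at B3LYP-D3(BJ)/def2-SVP, 59.2 kcal/mol at B3LYP/6-31G(d), 55.3 kcal/mol at PBE0-D3(BJ)/def2-SVP, 59.2 kcal/mol at ωB97X-D/def2-SVP and 55.5 kcal/mol at ωB97M-V/def2-TZVP.

Each of these levels also has its own shift against the level of the geometries, so let us take them one at a time. For the first of them, in electronic energy in the gas phase, the change from B3LYP-D3(BJ)/def2-SVP to B3LYP/6-31G(d)//B3LYP-D3(BJ)/def2-SVP raises the barrier, counted from the reactant at its lowest located minimum, by 1.7 kcal/mol. Turning to the next, in electronic energy in the gas phase, the change from B3LYP-D3(BJ)/def2-SVP to PBE0-D3(BJ)/def2-SVP//B3LYP-D3(BJ)/def2-SVP lowers the barrier, counted from the reactant at its lowest located minimum, by 2.2 kcal/mol. For the third, in electronic energy in the gas phase, the change from B3LYP-D3(BJ)/def2-SVP to ωB97X-D/def2-SVP//B3LYP-D3(BJ)/def2-SVP raises the barrier, counted from the reactant at its lowest located minimum, by 1.7 kcal/mol.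

Where does the step lead? The shift carries a reaction energy of 11.1 kcal/mol in electronic energy between the minima at the two ends of the path at ωB97M-V/def2-TZVP//B3LYP-D3(BJ)/def2-SVP in the gas phase. It also carries a reaction energy of 12.1 kcal/mol in electronic energy between the minima at the two ends of the path at B3LYP-D3(BJ)/def2-SVP in the gas phase.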